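`CCC(=O)c1cccc([C:1]#[N+:3][S-:5])c1.Cl[C:2]#[CH:9]>>CCC(=O)c1cccc(-[c:1]2[n:3][s:5][cH:9][c:2]2Cl)c1`

`CCC(=O)c1cccc([C:1]#[N+:3][S-:5])c1.Br[C:2]#[CH:9]>>CCC(=O)c1cccc(-[c:1]2[n:3][s:5][cH:9][c:2]2Br)c1`

One class holds both reactions shown: taken from left to right as drawn, either one is a 1,3-dipolar cycloaddition of a nitrile sulfide to an alkyne.

The chloro member and the bromo member share one starting material: the nitrile sulfide, whose chain C1, N3, S5 is attached through C1 to a benzene ring that carries a propanoyl ketone in the meta position. On the left-hand side of each reaction this molecule stands beside a terminal alkyne with a halogen on it: chloroacetylene in the chloro member, bromoacetylene in the bromo member. The triple bond of that alkyne is C2-C9, and C9 carries the hydrogen. The right-hand side of each reaction is one molecule built on a new five-membered ring of three carbons, one nitrogen and one sulfur. Reading round that ring gives C1, N3, S5, C9, C2 and back to C1. Two bonds are new on the right-hand side, the same two in both members: C1-C2 forms, joining the nitrile carbon to the halogen-bearing alkyne carbon, and S5-C9 forms, joining the sulfur to the alkyne carbon with the hydrogen. As drawn, no bond breaks outright. C1-N3 and C2-C9, both triple on the left-hand side, are ring bonds on the right-hand side. The one group that is changed is the halogen: chlorine in the chloro member, bromine in the bromo member. On the left-hand side it sits directly on C2, an atom whose bonds change. On the right-hand side it is still on C2, now a ring carbon next to C1.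

The same structures, those optimised at B3LYP-D3(BJ)/def2-SVP, are used at both levels; neither the kind of energy nor the medium changes: each number is an electronic reaction energy in the gas phase; both reaction energies are defined alike: the difference between the separate, relaxed molecules of the two sides, with the left-hand side subtracted; lower means more negative or less positive, and a lower member is named only where the two differ by more than 1.0 kcal/mol.

The reaction energies at B3LYP/def2-SVP are -76.5 kcal/mol (the chloro member) and -75.3 kcal/mol (the bromo member); the chloro member's reaction energy is the lower of the two, by 1.2 kcal/mol.

Taken at B3LYP-D3(BJ)/def2-SVP, the reaction energy is -84.9 kcal/mol in the chloro member's case and -84.3 kcal/mol in the bromo member's: too close to call, the difference being 0.6 kcal/mol.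

Subtracting the chloro member's reaction energy from the bromo member's gives the energy of a formal exchange: the bromo member's reaction forwards, the chloro member's backwards.

Putting B3LYP-D3(BJ)/def2-SVP in place of B3LYP/def2-SVP shifts the chloro member's reaction energy by -8.4 kcal/mol and the bromo member's by -9.0 kcal/mol; that takes the difference from +1.2 kcal/mol to +0.6 kcal/mol: a change of 0.6 kcal/mol.

For 363 pairs from 281 reactions of the class, this change of level shifts a reaction energy by 8.2 kcal/mol and the difference within a pair by 0.3 kcal/mol, median sizes; in eight pairs out of ten the difference changes by at most 0.9 kcal/mol; 216 pairs can be ranked at B3LYP/def2-SVP, and at B3LYP-D3(BJ)/def2-SVP the ranking is unchanged in 176, reversed in none and lost, as too close, in 40; this pair is part of that count.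

In the case of one more pair from this class, the difference at B3LYP-D3(BJ)/def2-SVP can be put equal to the one at B3LYP/def2-SVP, a rule that is off by 0.9 kcal/mol or less eight times out of ten; the lower member stays the lower in 176 of 216 pairs that can be ranked; single reaction energies are shifted at least twice as much, 8.2 kcal/mol against 0.3 kcal/mol in the median; what is measured is the change of level, not the error of either level.

The rule, applied to this pair, misses by 0.6 kcal/mol, within the 0.9 kcal/mol allowed; the chloro member lies lower at B3LYP/def2-SVP, while at B3LYP-D3(BJ)/def2-SVP no lower member can be named.

How often such an estimate holds was counted on some computed cases of the class; for further cases it may hold less often.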